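`C[N:4]([NH:3][CH:9](C)O)[CH3:5]`

I read a scheme like this the way I read any drawing on a group meeting slide: what is attached to what. Start at C9. As drawn it carries a methyl group, a hydroxyl group, the hydrogen H9 and the nitrogen N3. N3 has one hydrogen of its own and is joined to N4. N4 carries two methyl groups, and C5 is the carbon of one of them. So the reacting atoms sit on a short chain of C9, N3 and N4, with H9 on C9 at one end and C5 on N4 at the other.

Written out, the reaction is `C[N:4]([NH:3][CH:9](C)O)[CH3:5]>>C/[N:4]=[NH+:3]\[C-:9](C)O.[CH4:5]`.

Two bonds break and one forms: C9-H9 breaks, C5-N4 breaks, and C5-H9 forms. On the left-hand side H9 is bound to C9 and C5 is bound to N4. On the right-hand side the former H9 is bound to C5, and C5 has no link to N4. That pair of atoms, with the three hydrogens already on C5, is a separate molecule of methane. The other fragment keeps C9, N3 and N4, and it is drawn with a formal plus charge on N3 and a formal minus charge on C9. The hydroxyl group and the methyl group stay on C9, and the second methyl group stays on N4.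

The drawing shows the two sides of the step and leaves the way between them open, so I take the questions in turn along the path. For what follows, the level is B3LYP-D3(BJ)/def2-SVP in the gas phase and the energies are given in electronic energy, unless something else is named; a barrier is counted from the minimum at the reactant end of the path. The bond orders are of Wiberg's kind, in the IAO basis. Along the path the bonds change in one stage.

Where on the path does the transition state lie? The transition state lies at 66% of the stretch of the path in which the bonds change. The atoms to watch there are H9, C5 and C9, with N4 beside them: at 66% of the stretch of the path in which the bonds change the electronic energy at B3LYP-D3(BJ)/def2-SVP in the gas phase is 71.7 kcal/mol above the minimum at the reactant end of the path, with C5-H9 at 1.56 Å (bond order 0.37), C9-H9 at 1.27 Å (0.59), C5-N4 at 2.45 Å (0.39).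

How far have the bonds come at that point? The three forming and breaking bonds have made 45% of their change in bond order at the transition state, on average: by that measure (under 40% early, over 60% late) it is central; where it lies on the way, in per cent of the stretch, is another measure.

How high is the top of the path? The calculation gives a barrier in electronic energy above the minimum at the reactant end of the path at B3LYP-D3(BJ)/def2-SVP in the gas phase that comes to 71.7 kcal/mol. Beside it stands a barrier in electronic energy above the minimum at the reactant end of the path at ωB97M-V/def2-TZVP//B3LYP-D3(BJ)/def2-SVP in the gas phase that comes to 80.4 kcal/mol.

Then look at C5-H9, C9-H9 and C5-N4 once more: at 100% of the stretch of the path in which the bonds change the electronic energy at B3LYP-D3(BJ)/def2-SVP in the gas phase is 43.1 kcal/mol above the minimum at the reactant end of the path, with C5-H9 at 1.09 Å (bond order 0.91), C9-H9 at 1.88 Å (0.06), C5-N4 at 2.66 Å (0.03). At 100% of that stretch the path is not yet at its end: the energy there lies 20.6 kcal/mol above the minimum at the product end of the path. For the step as a whole, the calculation has a reaction energy in electronic energy between the minima at the two ends of the path at B3LYP-D3(BJ)/def2-SVP in the gas phase that comes to 22.5 kcal/mol.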